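I start with what is drawn: `C/[CH:1]=[CH:4]/[CH2:8][O:2]/[CH:3]=[CH:7]\c1ccc(O)cc1>>C[C@H:1]([CH:4]=[CH2:8])[C@H:7](c1ccc(O)cc1)[CH:3]=[O:2]`. C1 carries a methyl group. C7 carries a hydroxyphenyl ring. O2 links C8 to C3.

As drawn, from left to right, this step is a Claisen-type [3,3]-sigmatropic rearrangement of an allyl vinyl or allyl aryl ether, sulfide or amine.

I read the bonds off the two sides. C7-C1 forms and O2-C8 breaks. C3-O2 rises to a double bond, and C8-C4 rises to a double bond. C7-C3 drops to a single bond, and C4-C1 drops to a single bond. At the saddle point the reacting atoms form a ring of six atoms, in a boat.

What would one expect from this? The forecaster reasoned that the aryl group on C7 would lose its conjugation with the double bond. It also reasoned that the methyl on C1 would bring a further small loss. The forecaster thought that trading a carbon-carbon double bond and a carbon-oxygen single bond for a carbon-oxygen double bond would outweigh both. It expected the step to stay clearly downhill.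

The forecaster thought the aryl group would stabilize partial radical or charge character at C7. It expected that to lower the barrier somewhat. It reasoned that the substituents on C1 and C7 would eclipse in the boat. It expected the boat to lie above a chair path, with poorer orbital overlap as well.

Now I want numbers. Unless the sentence names something else, read every energy as electronic energy at ωB97M-V/def2-TZVP on geometries from B3LYP-D3(BJ)/def2-SVP in the gas phase and every barrier as measured from the reactant at its lowest located minimum. The saddle point stands at a 34.2 kcal/mol barrier at ωB97M-V/def2-TZVP//B3LYP-D3(BJ)/def2-SVP in the gas phase, in electronic energy, above the reactant at its lowest located minimum. The blind forecast of 31.0 kcal/mol for the barrier in electronic energy above the reactant at its lowest located minimum at ωB97M-V/def2-TZVP//B3LYP-D3(BJ)/def2-SVP in the gas phase proved 3.2 kcal/mol too low.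

I go through the kinds of energy one at a time. Zero-point energy comes next, and the climb comes out as a 32.5 kcal/mol barrier at ωB97M-V/def2-TZVP//B3LYP-D3(BJ)/def2-SVP in the gas phase, in electronic energy with zero-point energy, above the reactant at its lowest located minimum. Enthalpy is my next stop, at a 32.2 kcal/mol barrier at ωB97M-V/def2-TZVP//B3LYP-D3(BJ)/def2-SVP in the gas phase, in enthalpy, above the reactant at its lowest located minimum. Free energy comes with a 34.0 kcal/mol barrier at ωB97M-V/def2-TZVP//B3LYP-D3(BJ)/def2-SVP in the gas phase, in free energy (harmonic, 1 atm), above the reactant at its lowest located minimum. Treating the low modes apart, I write a 33.4 kcal/mol barrier at ωB97M-V/def2-TZVP//B3LYP-D3(BJ)/def2-SVP in the gas phase, in free energy (low modes after Grimme, 1 atm), above the reactant at its lowest located minimum.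

The standard state of a free energy fixes the concentration at which each dissolved species is counted. With that state changed, the harmonic count stands at a 34.0 kcal/mol barrier at ωB97M-V/def2-TZVP//B3LYP-D3(BJ)/def2-SVP in the gas phase, in free energy (harmonic, 1 M), above the reactant at its lowest located minimum. The low-mode count stands at a 33.4 kcal/mol barrier at ωB97M-V/def2-TZVP//B3LYP-D3(BJ)/def2-SVP in the gas phase, in free energy (low modes after Grimme, 1 M), above the reactant at its lowest located minimum.

Now the starting point of the count. The minimum at the reactant end of the path is a starting point of its own. From there I count a 32.1 kcal/mol barrier at ωB97M-V/def2-TZVP//B3LYP-D3(BJ)/def2-SVP in the gas phase, in electronic energy, above the minimum at the reactant end of the path.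

Last, where the step leads. I note a -11.0 kcal/mol reaction energy at B3LYP-D3(BJ)/def2-SVP in the gas phase, in electronic energy, between the minima at the two ends of the path. I take a -13.7 kcal/mol reaction energy at ωB97M-V/def2-TZVP//B3LYP-D3(BJ)/def2-SVP in the gas phase, in electronic energy, between the minima at the two ends of the path. I also record a -14.9 kcal/mol reaction energy at ωB97M-V/def2-TZVP//B3LYP-D3(BJ)/def2-SVP in the gas phase, in electronic energy, between the reactant and the product, each at its lowest located minimum. The blind forecast of -14.0 kcal/mol for the reaction energy in electronic energy between the reactant and the product, each at its lowest located minimum at ωB97M-V/def2-TZVP//B3LYP-D3(BJ)/def2-SVP in the gas phase proved 0.9 kcal/mol too high, which counts as a hit.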